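The forecaster saw the structures, the bonds that change, the level and the medium. It saw no number of the calculation. What lay before it was this reaction: `COC(=O)[N:3]=[N+:9]=[N-:4].CC(C)C[CH:1]=[CH2:7]>>COC(=O)[N:3]1[N:9]=[N:4][CH2:7][C@H:1]1CC(C)C`. The step drawn here, read from left to right, is a 1,3-dipolar cycloaddition of an azide to an alkene. Partner A is `COC(=O)[N:3]=[N+:9]=[N-:4]`, which bears N3, N4 and N9, and partner B is `[CH2:7]=[CH:1]CC(C)C`, which bears C1 and C7.

What can be read off the drawing with confidence? The ester group stands on N3 and the isobutyl group on C1. Two bonds must form, N3-C1 and N4-C7, so a ring of five atoms closes, made of N3, N9, N4, C7 and C1. The drawing also requires that C1-C7 drops to a single bond and that N3-N9 drops to a single bond. It does not say how high the barrier is, how long the forming bonds are at the saddle point, or where along the path that point lies. These have to be known, and the structures alone can only prompt a guess.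

The forecaster reasoned that the ester group on N3 would pull electron density out of the azide and lower its frontier orbitals. It reasoned that the main interaction would then run from the donor orbital of the alkene into the acceptor orbital of the azide. The forecaster judged the isobutyl group to be a weak donor, and it guessed the barrier above the complex of the two partners from that weak pairing. The forecaster mistook N4 for the more nucleophilic end, which in an azide is the substituted nitrogen, and it argued, probably also wrongly, that C7 would be the more electrophilic carbon, though the terminal carbon of such an alkene is usually the more nucleophilic one. It expected N4-C7 to be the shorter distance at the saddle point, and it expected N3-C1 to stay longer at the substituted carbon. The forecaster reasoned that the step would release energy, and it expected the transition state to come before the midpoint of bond formation: an early one.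

Start with the climb, the quantity on which everything else hangs. How high is it? The level is M06-2X/def2-TZVP//B3LYP-D3(BJ)/def2-SVP in the gas phase, the energies are given in enthalpy and a barrier is counted from the complex of the two partners, unless something else is named. One set of structures, the saddle point and the minima on both sides as optimised at B3LYP-D3(BJ)/def2-SVP, gives a barrier in enthalpy above the complex of the two partners in the gas phase of 17.8 kcal/mol at B3LYP-D3(BJ)/def2-SVP, 19.4 kcal/mol at PBE0-D3(BJ)/def2-TZVP, 21.9 kcal/mol at ωB97X-D/def2-SVP, 24.8 kcal/mol at ωB97X-D/def2-TZVP and 26.0 kcal/mol at M06-2X/def2-TZVP. The blind forecast of 17.0 kcal/mol for the barrier in enthalpy above the complex of the two partners at M06-2X/def2-TZVP//B3LYP-D3(BJ)/def2-SVP in the gas phase proved 9.0 kcal/mol too low. And what separates the two ends of the path in energy? The step carries a -21.0 kcal/mol reaction energy at M06-2X/def2-TZVP//B3LYP-D3(BJ)/def2-SVP in the gas phase, in enthalpy, between the minima at the two ends of the path.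

Now the geometry of the saddle point, one forming bond at a time. The optimised structure has N3-C1 measuring 2.20 Å at the transition state. The forecast of 2.40 Å for N3-C1 proved 0.20 Å too long. The same structure has N4-C7 measuring 2.11 Å. The forecast of 2.10 Å for N4-C7 proved 0.01 Å too short, which counts as a hit. What is the yardstick for these distances? The closed ring has N3-C1 measuring 1.48 Å at the product end of the path and N4-C7 measuring 1.48 Å.

A distance is one measure of a bond, and bond order is another, so that needs defining. The bond orders are of Wiberg's kind, in the IAO basis and the charges are IAO charges, at B3LYP-D3(BJ)/def2-SVP. On this measure the saddle point has an N3-C1 bond order of 0.28 at the transition state and an N4-C7 bond order of 0.38. Among the bonds already in place, the same point has an N3-N9 bond order of 1.35, a C1-C7 bond order of 1.54 and an N9-N4 bond order of 2.13.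

Does charge cross between the molecules on the way up? Partner A has taken up 0.14 e of charge at the transition state, and partner B has given up 0.14 e of charge at the transition state. Which frontier pair lies closer in energy? The gap from the HOMO of partner A to the LUMO of partner B at B3LYP-D3(BJ)/def2-SVP, 8.4 eV, is larger than the gap from the HOMO of partner B to the LUMO of partner A at B3LYP-D3(BJ)/def2-SVP, 5.6 eV.

Is there one event along the path, or several? Along the path the bonds change in one stage. That leaves the last question: how far along the path does the saddle point stand? N3-C1 has covered 30% of the way to its product bond order at the transition state, and N4-C7 has covered 39% of the way to its product bond order. On average the two forming bonds stand at 34% of their change in bond order, with a synchronicity of 0.88 at the transition state. The blind forecast that the transition state would be early holds: the saddle point is early.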